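Student: How much does the barrier of this carbon shift depend on the method of calculation, and what do I allow for on a next step of its class?

Tutor: In the drawing `C=[C:1](C)/[C:2]([OH:6])=[C:7](\C)N>>[H]/[O+:6]=[C-:2]/[C:7](C)(N)[C:1](=C)C`, C7-C1 forms and C2-C1 breaks. In this step a carbon-carbon bond forms, a carbon-carbon bond breaks, a carbon-oxygen single bond becomes a double bond and a carbon-carbon double bond becomes a single bond; the steps of its class, steps that start from one molecule, taken from a public data set and computed anew, all share this pattern of bonds between the same elements. Of a structure only the changing bonds, and which of them have an atom in common, decide on membership; 10 non-hydrogen atoms is the largest member's size.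

Start with the reactant, an open-chain diene. C1 carries a methyl group and a methylene end through its double bond, and a single bond joins it to C2. C2 carries the hydroxyl oxygen O6 and is double-bonded to C7, which bears a methyl group and an amino group. In the step, C1 passes from C2 to C7 with its two carbon substituents. C2-O6 rises to a double bond and C2-C7 drops to a single bond. At the saddle point C1, C2 and C7 form a three-membered ring, and O6 lies outside it. In the product C7 bears four groups: methyl, amino, C2 and the unit around C1. C2 is bonded to C7 and O6 alone and carries a formal negative charge, and O6, bonded to one hydrogen, carries a formal positive charge.

Geometries from B3LYP-D3(BJ)/def2-SVP; on them electronic energies in the gas phase, barriers from the minimum at the reactant end of the path. Between M06-2X/def2-TZVP and ωB97M-V/def2-TZVP this step's barrier moves by -1.2 kcal/mol: from 64.4 kcal/mol to 63.2 kcal/mol. That move has a median of -1.0 kcal/mol in its class (73 steps computed alike) and runs from -1.7 kcal/mol to 0.0 kcal/mol in eight of ten: this step lies inside that span. Take the barrier at M06-2X/def2-TZVP of a next step computed alike and add the median of its class; the barrier at ωB97M-V/def2-TZVP should lie within 1.0 kcal/mol of that: the sum lay that near in eight of ten or more of the steps counted. Left as it stands, this step's 64.4 kcal/mol at M06-2X/def2-TZVP lies 1.2 kcal/mol from its barrier at ωB97M-V/def2-TZVP; the sum with the median, 63.4 kcal/mol, is 0.2 kcal/mol off, within the allowance. This step is itself among the 73 steps counted.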